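What does this step do to its bonds, and what barrier does it carry in each of two kinds of calculation? The reaction as drawn is `C/[C:7](N)=[N:2]\[N:8](C)[C:3](=O)O>>C[C@:7]1(N)[N:2]([C:3](=O)O)[N:8]1C`: C7 carries a methyl group and an amino group and is double-bonded to N2, N2 is bonded to C7 and N8 alone, and N8 carries a methyl group and the carboxyl carbon C3, which bears a carbonyl oxygen and a hydroxyl group. By its class are meant the steps of two public data sets, computed anew, that share its pattern of bonds formed, broken and changed in order between the same elements. The reactant is an open chain, with C7, N2, N8 and C3 linked in a row and a single nitrogen-nitrogen bond at its centre. It is neutral and has no formal charges, and the same is true of the product. Two bonds form, one breaks, and one changes its order. N8-C7 forms and links the two ends of the three-atom stretch C7, N2, N8. C3-N2 forms and N8-C3 breaks, which takes the carboxyl group from N8 to the neighbouring nitrogen N2. C7-N2 drops to a single bond. The nitrogen-nitrogen bond stays single as drawn on both sides, and the hydrogens stay where they are, on the methyl groups, the amino group and the hydroxyl group. At the saddle point the reacting atoms C7, N2, C3 and N8 form a ring of four atoms. New in the product is a three-membered diaziridine ring of C7, N2 and N8: C7 is now a stereocentre bearing the methyl and amino groups, N2 bears the carboxyl group, and N8 bears only its methyl group outside the ring. Both barriers are electronic energies in the gas phase, counted from the minimum at the reactant end of the path, on geometries from B3LYP-D3(BJ)/def2-SVP. -0.2 kcal/mol: by so much this step's barrier moves from B3LYP/def2-SVP, 74.0 kcal/mol, to B3LYP-D3(BJ)/def2-SVP, 73.8 kcal/mol. Among the 101 steps of its class computed alike the median move is -0.6 kcal/mol; between -1.7 kcal/mol and +0.2 kcal/mol lie eight of ten: this step lies inside that span. A next step of this class computed alike: its barrier at B3LYP/def2-SVP plus the class's median, give or take 1.1 kcal/mol, is what to expect at B3LYP-D3(BJ)/def2-SVP: it held in eight of ten or more of these steps. For this step the sum is 73.4 kcal/mol and the barrier at B3LYP-D3(BJ)/def2-SVP 73.8 kcal/mol: 0.4 kcal/mol apart, within the allowance; with nothing added the two barriers lie 0.2 kcal/mol apart; this step is itself among the 101 steps counted.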